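The bonds to be broken and made are read from the drawn reaction `C[C@@H:2]1[CH:6]=[C:7](OC(F)(F)F)[CH2:5][S:1]1(=O)=O>>C/[CH:2]=[CH:6]\[C:7](OC(F)(F)F)=[CH2:5].O=[S:1]=O`: C2-S1 and C5-S1 break, C2-C6 and C7-C5 rise to double bonds, and C6-C7 drops to a single bond. Two bonds break, and no link appears between atoms that were unconnected in the reactant. Every carbon-carbon connection of the product is already present in the ring, and what changes along the carbon chain from C2 through C6 and C7 to C5 is which of its links are double.

The reactant is a five-membered cyclic sulfone: S1 carries its two oxygens and is bonded to C2 and C5, and these two carbons are linked to each other through C6 and C7. The one double bond of the ring lies between C6 and C7. The substituents make the two ends of the chain different. C2 bears a methyl group and one hydrogen and is a stereocentre, C5 is a plain methylene, C6 bears one hydrogen, and C7 bears the trifluoromethoxy group. The two sulfur-carbon bonds are therefore inequivalent.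

Now the atoms can be traced into the products. With both of its ring bonds gone, the sulfur departs with its two oxygens as sulfur dioxide, and the ring is opened: one molecule gives two. The four carbons remain in one open chain, a diene with a double bond at each end. C2 keeps its methyl group and is no longer a stereocentre as drawn, and its double bond to C6 is drawn cis, with the methyl group and C7 on the same side. C5 ends as a terminal methylene. The trifluoromethoxy group stays on C7, an inner carbon of the diene. What the structures leave open is the energy needed to reach the saddle point between the reactant and the two products.

Each number in a solvent rests on single points at the gas-phase geometries, in electronic energy at B3LYP-D3(BJ)/def2-SVP, and is set against the gas phase; the barrier is counted from the minimum at the reactant end of the path; up to 0.5 kcal/mol counts as about the same. For this extrusion of sulfur dioxide, the calculation finds a barrier of 22.0 kcal/mol in the gas phase. The conductor-like model raises the barrier by 0.8 kcal/mol in acetonitrile and raises it by 0.5 kcal/mol in toluene: the second counts as about the same as in the gas phase. SMD raises the barrier by 0.8 kcal/mol in acetonitrile and raises it by 0.4 kcal/mol in toluene: the second counts as about the same as in the gas phase. Which of the two continuum models is used, the conductor-like one or SMD, moves the barrier by no more than 0.5 kcal/mol for either solvent. Charges are IAO charges. The labelled atoms are the sulfur S1, the methyl-bearing ring carbon C2, the ring methylene C5 and the alkene carbons C6 and C7; at them C2-S1 and C5-S1 break, C2-C6 and C7-C5 rise to double bonds, and C6-C7 drops to a single bond. Signs aside, the labelled atoms bear 0.61 e less charge at the transition state than at the reactant end of the path. Take 100 steps computed alike whose labelled atoms bear over 0.10 e less charge, signs aside, at the transition state: acetonitrile in the conductor-like model lowers the barrier in 31 of them, leaves it about the same in 36 and raises it in 33; this step is among the 33 with the higher barrier; in SMD acetonitrile raises this step's barrier. With the geometries unchanged, a better level, ωB97M-V/def2-TZVP, gives this step a gas-phase barrier of 36.7 kcal/mol.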